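`N[c:5]1[cH:8][n:9][cH:2][n:7]1N`

Two amino groups stand on neighbouring atoms of the five-membered ring of the reactant, an imidazole: one on the ring carbon C5 and one on the ring nitrogen N7. As drawn, the step is `N[c:5]1[cH:8][n:9][cH:2][n:7]1N>>N/[C:5]([CH:8]1[N:9]=[CH:2]1)=[N:7]\N`. In this step a carbon-carbon bond forms, an aromatic carbon-nitrogen bond breaks, two aromatic carbon-nitrogen bonds become double bonds, an aromatic carbon-carbon bond becomes a single bond and an aromatic carbon-nitrogen bond becomes a single bond; the steps of its class, steps that start from one molecule, taken from two public data sets and computed anew, all share this pattern of bonds between the same elements. In the steps of one class the same bonds change and the same ones share an atom; the members have at most 9 non-hydrogen atoms. The ring of the reactant runs from C5 through C8, N9, C2 and N7 and closes back on C5. C8 and C2 each bear one hydrogen, and N9 bears no group. C2 lies between the two ring nitrogens, and C8 lies between C5 and N9. C2 and C8 are not bonded to each other in the reactant. The new bond C2-C8 forms. N7-C2 breaks, and the five-membered ring opens. C5-C8 drops to a single bond, and C8-N9 drops to a single bond. N7-C5 rises to a double bond, and C2-N9 rises to a double bond. The new ring of the product is an azirine, a three-membered ring of C2, C8 and N9. In the product, C8 bears a hydrogen and the carbon C5, and C2 bears a hydrogen and is doubly bonded to N9. C5 bears an amino group and is doubly bonded to N7, which bears the other amino group and belongs to no ring. Measured from the minimum at the reactant end of the path, the two barriers share one level, B3LYP-D3(BJ)/def2-SVP in the gas phase, which also gave geometries and harmonic frequencies; in this class one molecule passes through the saddle point. The energy that vibrations keep at absolute zero, the zero-point energy, differs between starting point and saddle point: that difference is added to the electronic barrier. With zero-point energy the barrier of this step reads 92.6 kcal/mol, in electronic energy 96.5 kcal/mol: they differ by the correction, -3.9 kcal/mol. Counted over 51 of the class's steps, the correction has a median of -3.8 kcal/mol; the middle four fifths reach from -4.5 kcal/mol to -3.1 kcal/mol; the step told here lies inside that range. A margin of 0.7 kcal/mol around the electronic barrier less 3.8 kcal/mol took in at least four in five of these steps: keep it for a further step. Tried on this step: 96.5 kcal/mol with 3.8 kcal/mol taken off comes to 92.7 kcal/mol; the calculation gives 92.6 kcal/mol: 0.1 kcal/mol off, inside the margin.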